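`c1c(OC(F)(F)F)ccc(Oc2ccc(S([C@:4]3(CCC4(C3)CCNCC4)[C:1]([NH:9][c:3]3[c:8]([NH2:7])ccc(OC)c3)=[O:2])(=[O:6])=O)cc2)c1`

The part that moves is the bond C1-N9, between the carbonyl carbon and the nitrogen that carries the methoxy aryl ring, and you asked what it costs to swing that amide round.

`c1c(OC(F)(F)F)ccc(Oc2ccc(S([C@:4]3(CCC4(C3)CCNCC4)[C:1]([NH:9][c:3]3[c:8]([NH2:7])ccc(OC)c3)=[O:2])(=[O:6])=O)cc2)c1`

The motion is a rotation about the bond from carbon to nitrogen of an N-aryl amide. Read the labels first: C1 carries O2 and the quaternary carbon C4, which holds the sulfonyl group with O6 and the spiro ring, while N9 carries H9 and the ring atom C3, whose neighbour C8 holds the amino group with H7. The numbers below have a single source. The origin of both geometries and energies is a neural network potential named OrbMol v2.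

A forecaster was given a note on the starting form, the drawing and the kind of step, and no number. The forecaster took the start for the less favoured arrangement of this secondary amide, with H9 beside O2 and the aryl ring, through C3, pushed toward the very crowded C4. That form probably survived as a minimum, the forecaster reasoned, partly because H7 could reach O6, which offset some of the strain without removing it. Turning about C1-N9 had to break the amide resonance, leaving the nitrogen lone pair roughly perpendicular to the carbonyl system at the top and the nitrogen pyramidalised. Yet an anilide already had weakened resonance and a crowded start sat nearer the top, and the forecaster therefore judged the barrier to be below that of a simple amide, even after paying a little for the lost contact between H7 and O6. The end was read as the normal arrangement, with C3 beside O2, H9 pointing toward C4 and able to bond to O6 through a ring, and H7 able to reach O2. With the strain relieved as well, the forecaster put the end clearly below the start, and pictured C1-N9 stretching at the top to almost a single bond.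

Now for what the calculation found. OrbMol v2 mimics ωB97M-V/def2-TZVPD. In the form it leaves H9 stands on the side of O2, and in the form it reaches C3 does. The dihedral angle O2-C1-N9-H9 runs from about 0° through 68° in the transition structure to about 175°. At the transition state H9 and C3 straddle the carbonyl plane and lean toward O2. C1-N9 goes from 1.36 Å in the form it leaves to 1.43 Å at the transition state and to 1.36 Å in the form it reaches. On the axis at the transition state the forecaster said 1.44 Å, which is 0.01 Å too long. In the form it leaves the angle sum at N9 is 356°, at the transition state about 345°, in the form it reaches 359°. C3-N9 turns as well on the way: the departure from flat about C3-N9 passes from about 70° in the form it leaves to about 10° at the saddle point and to about 50° in the form it reaches. Then follow the sulfonyl oxygen O6. At the saddle point H7···O6 is 3.9 Å; it is 2.1 Å in the form it leaves and 2.3 Å in the form it reaches. The contact H9···O6 reads 2.7 Å at the saddle, against 3.9 Å in the form it leaves and 2.1 Å in the form it reaches.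

Now for the energies. Energies are gas-phase electronic energy, counted from the starting minimum, where nothing else is named. The turn costs a 12.3 kcal/mol barrier in electronic energy. The path started from a single starting conformer. For the barrier in electronic energy the forecast came to 14.0 kcal/mol, 1.7 kcal/mol too high. Only one of the two ways over the top was calculated. The step also carries a barrier of 10.8 kcal/mol in free energy (298 K, one atmosphere, low modes treated after Grimme). The path has a return barrier of 19.9 kcal/mol in electronic energy as well. Counted from the start, the final form is 7.6 kcal/mol lower in electronic energy. The free energy of the step at 298 K comes to -7.6 kcal/mol. For the end minus the start in electronic energy the guess stood at -6.0 kcal/mol, 1.6 kcal/mol too high.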